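The step as drawn is `F/[CH:5]=[CH:4]/[CH:1]=[CH2:2].COC(=O)[C:7](F)=[CH2:6]>>COC(=O)[C@@:7]1(F)[CH2:2][CH:1]=[CH:4][C@H:5](F)[CH2:6]1`. The step drawn here, read from left to right, is a Diels-Alder reaction. Two carbon-carbon bonds have to be made, C2-C7 and C5-C6, and each of them joins an end of one molecule to an end of the other. No atom leaves either molecule: C2-C1, C4-C5 and C7-C6 each drop to a single bond, and C1-C4, the single bond between the two double bonds of the diene, rises to a double bond. The diene, `[CH2:2]=[CH:1]/[CH:4]=[CH:5]/F`, is a chain of four carbons, C2, C1, C4 and C5, with double bonds C2-C1 and C4-C5. Its atom C2 is a methylene end; its other end, C5, carries one hydrogen and one fluorine, and that fluorine stands trans to C1 across C4-C5. The dienophile, `[CH2:6]=[C:7](F)C(=O)OC`, has the double bond C7-C6: C6 is a methylene end, and C7 carries a fluorine atom and a methyl ester group. The product, `COC(=O)[C@@:7]1(F)[CH2:2][CH:1]=[CH:4][C@H:5](F)[CH2:6]1`, is one molecule with a six-membered carbon ring that runs C7, C2, C1, C4, C5, C6, and the one double bond of that ring is C1-C4. C5 and C7 each become a stereocentre, with the configuration drawn. Each reaction energy is the difference between the separate, relaxed molecules of the two sides: what the product side has, less what the reactant side has; in this class two molecules become one; a single level serves throughout, B3LYP-D3(BJ)/def2-SVP in the gas phase, for geometries and harmonic frequencies too. A correction of +5.1 kcal/mol leads from this step's reaction energy of -47.0 kcal/mol in electronic energy to -41.9 kcal/mol with zero-point energy. Joining two molecules into one turns part of their free motion into vibrations; each vibration holds zero-point energy even at absolute zero, and the product side carries more of that energy. Class aside, over 22,029 computed steps in which two molecules become one, none larger than 28 non-hydrogen atoms, the correction has a median of +4.5 kcal/mol, and four in five lie between +3.4 kcal/mol and +5.6 kcal/mol; where no class is known, add 4.5 kcal/mol to the electronic reaction energy and keep a margin of 1.1 kcal/mol. That margin comes from the classes counted, most of them cycloadditions, and holds less often outside them. +5.1 kcal/mol is the median correction of 4,083 counted steps of this one class; four in five of them lie from +3.6 kcal/mol to +5.6 kcal/mol; the step told here stands inside that range. With the class known, add 5.1 kcal/mol to a further step's electronic reaction energy to get the one with zero-point energy, with a margin of 1.5 kcal/mol, as far as that range reaches from the median; it is the correction's spread that the margin measures: how accurate the reaction energy is at this level is another matter. On this step, by the count of molecules alone, -47.0 kcal/mol plus 4.5 kcal/mol gives -42.5 kcal/mol, 0.6 kcal/mol from the computed -41.9 kcal/mol: inside the count's margin of 1.1 kcal/mol. With the class's median, -47.0 kcal/mol plus 5.1 kcal/mol, the estimate for this step, -41.9 kcal/mol, meets the computed value to the tenth; on this step the class's rule is the closer of the two.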